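`CC[C@H:2]([CH2:9][CH:5]=[CH2:8])[CH:4]=[CH2:6]`

Six carbon atoms carry every change of this step: C2, C4, C6, C8, C5 and C9, and at the saddle point they form a ring of six atoms in a chair shape. In the reactant `CC[C@H:2]([CH2:9][CH:5]=[CH2:8])[CH:4]=[CH2:6]` the chain of these atoms is open between C6 and C8. C2 is the stereocentre; it bears an ethyl group, the vinyl group C4-C6 and the allyl group that begins at C9. The two terminal methylene carbons, C6 and C8, are the free ends of the two double bonds. The whole change is `CC[C@H:2]([CH2:9][CH:5]=[CH2:8])[CH:4]=[CH2:6]>>CC/[CH:2]=[CH:4]\[CH2:6][CH2:8][CH:5]=[CH2:9]`. The bond C8-C6 forms and the bond C9-C2 breaks. The bond C4-C6 drops to a single bond, and C2-C4 rises to a double bond. In the allyl part C8-C5 drops to a single bond, and C5-C9 rises to a double bond. The product `CC/[CH:2]=[CH:4]\[CH2:6][CH2:8][CH:5]=[CH2:9]` is again an open chain with two double bonds. One of them, between C2 and C4, now lies inside the chain and has two carbon substituents; the other, between C5 and C9, is terminal. The ethyl group stays on C2 throughout and takes no part in the bond changes.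

The count of bonds is the same on both sides: one single bond between carbon atoms is given up and one is made, and two double bonds shift by one position each. How high is the saddle point above the reactant, and what is the energy of the product relative to it? How much do these numbers move when other levels are applied to the same set of optimised structures? A convention is needed before any energy: barriers are counted from the reactant at its lowest located minimum; unless something else is named they are given in electronic energy, in the gas phase, at B3LYP-D3(BJ)/def2-SVP.

For the climb to the chair saddle point the calculation gives a barrier of 32.5 kcal/mol in electronic energy above the reactant at its lowest located minimum at B3LYP-D3(BJ)/def2-SVP in the gas phase. Across the step it gives a -2.0 kcal/mol reaction energy in electronic energy between the separate, relaxed molecules of the two sides at B3LYP-D3(BJ)/def2-SVP in the gas phase.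

The saddle point and the minima on both sides were optimised only once, and every other level is a single point on those structures. With the dispersion term left out, the calculation gives a -1.9 kcal/mol reaction energy in electronic energy between the separate, relaxed molecules of the two sides at B3LYP/def2-SVP//B3LYP-D3(BJ)/def2-SVP in the gas phase, and going from B3LYP-D3(BJ)/def2-SVP to B3LYP/def2-SVP//B3LYP-D3(BJ)/def2-SVP, in electronic energy in the gas phase, raises the barrier, counted from the reactant at its lowest located minimum, by 3.6 kcal/mol. Next come the two range-separated levels. For the one with the pairwise correction, going from B3LYP-D3(BJ)/def2-SVP to ωB97X-D/def2-SVP//B3LYP-D3(BJ)/def2-SVP, in electronic energy in the gas phase, raises the barrier, counted from the reactant at its lowest located minimum, by 6.4 kcal/mol, and the calculation gives a -1.9 kcal/mol reaction energy in electronic energy between the separate, relaxed molecules of the two sides at ωB97X-D/def2-SVP//B3LYP-D3(BJ)/def2-SVP in the gas phase. For the remaining one, going from B3LYP-D3(BJ)/def2-SVP to ωB97M-V/def2-SVP//B3LYP-D3(BJ)/def2-SVP, in electronic energy in the gas phase, raises the barrier, counted from the reactant at its lowest located minimum, by 6.6 kcal/mol, and the calculation gives a -1.5 kcal/mol reaction energy in electronic energy between the separate, relaxed molecules of the two sides at ωB97M-V/def2-SVP//B3LYP-D3(BJ)/def2-SVP in the gas phase. Side by side, the calculation gives the four barriers as follows: keeping the structures of the saddle point and of the minima on both sides as B3LYP-D3(BJ)/def2-SVP gave them, the barrier in electronic energy above the reactant at its lowest located minimum in the gas phase is 32.5 kcal/mol at B3LYP-D3(BJ)/def2-SVP, 36.0 kcal/mol at B3LYP/def2-SVP, 39.0 kcal/mol at ωB97M-V/def2-SVP and 38.8 kcal/mol at ωB97X-D/def2-SVP.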